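`Cc1ccc(-c2ccc3cc([C:2](C)=[O:1])c(=O)oc3c2)cc1.[IrH+:6]<-1<-2<-3<-45(<-[NH2:7]CC[N:3]5S(=O)(C)=O)<-[c]5([c]1(C)[c]2([c-]3(C)[c]54C)C)C`

On both sides of the step the coumarin core stays whole: the lactone ring, its fused benzene ring and the methylphenyl group on that benzene ring all keep their atoms, and the metal keeps its methylated carbon ring and the sulfonyl group on N3. The partners are an acetylcoumarin and an iridium hydride complex: `Cc1ccc(-c2ccc3cc([C:2](C)=[O:1])c(=O)oc3c2)cc1.[IrH+:6]<-1<-2<-3<-45(<-[NH2:7]CC[N:3]5S(=O)(C)=O)<-[c]5([c]1(C)[c]2([c-]3(C)[c]54C)C)C>>Cc1ccc(-c2ccc3cc([C@@H:2](C)[OH:1])c(=O)oc3c2)cc1.[Ir+:6]<-1<-2<-3<-45(<-[c]6([c]4(C)[c]1([c-]2(C)[c]63C)C)C)[N:3](CC[NH:7]5)S(=O)(C)=O`. The step is the reduction of a carbonyl group by an iridium hydride and the amine bound beside it. In the starting complex Ir6 carries pentamethylcyclopentadienyl and a mesylated ethylenediamine. The origin of structures and energies is a neural network potential named OrbMol v2. In the drawing H6 hangs on Ir6 alone, H7 hangs on N7, and the acetyl group, with C2 bonded to O1 and to a methyl group, sits on the lactone ring beside the ring carbonyl. The charges drawn on the metal and on its ring cancel, and the complex is neutral. The two drawn molecules form one complex at the start and at the end. As the drawing has it, C2-H6 and O1-H7 form, and Ir6-H6 and N7-H7 break.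

The forecaster had the drawing, the kind of step, the method and a note on the starting form, and no number. The forecaster took the five-methylated ring as a strong donor that made the metal electron-rich and H6 strongly hydridic, while the mesyl group on N3 drew density away, leaving N7-H7 more acidic and the metal readier to accept electrons from the amido nitrogen. The forecaster judged that together these features pointed to a concerted outer-sphere delivery, with no prior attachment of the carbonyl to the metal. The acetyl carbonyl looked electron-poor, pulled on by the neighbouring ring carbonyl and the aromatic system, which made C2 a good electrophile, and O1 seemed able to accept a hydrogen bond from N7-H7 and pre-organise the pair. Hydride transfer was taken to lead, with H7 following asynchronously and O1-H7 forming late at almost no cost. With only that hydrogen bond to steady the charge separation, the activated ketone still seemed enough to keep the barrier small, and the methyl on C2 and the ring substituent seemed to add only modest crowding. On the energy balance, the forecaster weighed lost conjugation and a spent metal hydride against new carbon-hydrogen and oxygen-hydrogen bonds, an amido nitrogen donating to the metal and a possible hydrogen bond to the new alcohol, and it predicted mild exothermicity. The saddle point was pictured as fairly early, with C2-H6 still long and Ir6-H6 only slightly stretched.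

OrbMol v2 was fitted to ωB97M-V/def2-TZVPD, and a small network taught at this level on similar steps corrected the electronic energies. Zero-point energy is missing from the electronic energies, and a hydrogen moves in this step. Numbers mean gas-phase electronic energy, measured from the starting minimum. The step has to cross an activation barrier of 23.5 kcal/mol. The start is one located arrangement of the partners, in one conformer, which need not be the lowest. The guess for the barrier, 8.0 kcal/mol, ended up 15.5 kcal/mol too low. What is the balance of the whole step? The second minimum sits 4.4 kcal/mol above the first. The guess for end minus start, -4.0 kcal/mol, lay 8.4 kcal/mol too low. The end complex faces a return barrier of 19.1 kcal/mol.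

How far along has the hydride moved? At the saddle point the hydride lies nearer to carbon than to the metal but still bridges both, and the proton is on the move. At the transition state C2-H6 is 1.24 Å, after the step 1.09 Å. The forecast of 1.65 Å for C2-H6 in the transition state came out 0.41 Å too long. Ir6-H6 is 1.58 Å before the step and 1.88 Å at the saddle point. The guess for Ir6-H6 at the saddle, 1.71 Å, proved 0.17 Å too short. And the proton? N7-H7 runs from 1.02 Å before the step to 1.21 Å at the saddle, and O1-H7 is 0.97 Å after the step. The saddle-point length of O1-H7 is left out, as the method fixes it less well. What shape do the transfer paths take? The angle Ir6-H6-C2 measures 152° at the transition state, and the angle N7-H7-O1 measures 163° at the saddle. How does the carbonyl bond respond? O1-C2 is 1.22 Å before the step, 1.33 Å in the transition state and 1.42 Å after the step. And the nitrogen ligands on the metal? Ir6-N7 measures 2.10 Å at the transition state, against 2.16 Å before the step and 1.96 Å after the step, and Ir6-N3 passes from 2.11 Å before the step to 2.08 Å in the transition structure and to 2.04 Å after the step. The remaining steps of the cycle were left out.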